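`C[Si](C)(C)[C:9]1=[N:1][C@H:6](C)[CH2:2]1>>C[Si](C)(C)[C:9](=[CH2:2])/[N:1]=[CH:6]\C`

`C[C@@H:6]1[CH2:2][C:9](CC#N)=[N:1]1>>C/[CH:6]=[N:1]\[C:9](CC#N)=[CH2:2]`

The two reactions shown share their class: either one, taken from left to right as drawn, is a four-electron ring opening of a 1-azetine.

Both reactions share one ring and one set of bond changes. Each left-hand side is a four-membered ring of three carbons and one nitrogen. In it, C9 is double-bonded to N1, N1 is joined to C6, which bears a methyl group, and the methylene carbon C2 links C6 to C9. Each right-hand side is an open chain with two double bonds. C2-C6 breaks, so the ring is gone. C2-C9 rises to a double bond, N1-C6 rises to a double bond, and C9-N1 drops to a single bond. On the right-hand side, C2 is a terminal methylene carbon. The one changed group sits on C9 on both sides, and C9 is an atom whose bonds change. In the trimethylsilyl member, silicon is bonded directly to C9. In the cyanomethyl member, a methylene carbon is bonded to C9 and carries the cyano group.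

A difference of 1.0 kcal/mol or less is too close to call; above that, the lower reaction energy is the more negative or less positive one; the level B3LYP-D3(BJ)/def2-SVP and the gas phase are common to the four reaction energies; either member's reaction energy is a difference between the reactant and the product, each at its lowest located minimum: right-hand side less left-hand side; neither kind of energy has structures of its own: structures and harmonic frequencies are those of B3LYP-D3(BJ)/def2-SVP; each free energy is that of ideal gases at 1 atm and 298.15 K. The trimethylsilyl member has a reaction energy of -8.8 kcal/mol in electronic energy, the cyanomethyl member one of -5.9 kcal/mol: the trimethylsilyl member is lower in reaction energy by 2.9 kcal/mol. The reaction energies in free energy are -9.9 kcal/mol (the trimethylsilyl member) and -7.3 kcal/mol (the cyanomethyl member): the trimethylsilyl member is lower in reaction energy by 2.6 kcal/mol. The difference, the cyanomethyl member's reaction energy less the trimethylsilyl member's, is itself a reaction energy: that of a formal exchange, the cyanomethyl member's reaction run forwards and the trimethylsilyl member's run backwards. As the kind of energy changes, the trimethylsilyl member's reaction energy shifts by -1.1 kcal/mol, the cyanomethyl member's by -1.4 kcal/mol; the difference was +2.9 kcal/mol and becomes +2.6 kcal/mol: a change of 0.3 kcal/mol. From 264 reactions of this class 313 pairs were formed and counted: 0.4 kcal/mol is the median size of a difference's change, 1.5 kcal/mol that of a reaction energy's shift; in eight pairs out of ten the change is 1.0 kcal/mol or less; a lower member can be named in electronic energy in 232 pairs: in free energy the same member is lower in 198, the other in none, and the call is too close in 34; this pair is part of that count. For a pair of the class that was not counted, take the difference in free energy to be its value in electronic energy: within 1.0 kcal/mol of that value eight times out of ten; the lower member stays the lower in 198 of 232 pairs that can be ranked; one reaction energy alone shifts by 1.5 kcal/mol in the median, at least double the 0.4 kcal/mol of a difference; agreement between the two settings is counted; the accuracy of the harmonic treatment is a separate matter. Held against that rule, this pair's difference changes by 0.3 kcal/mol, within the rule's 1.0 kcal/mol; in electronic energy as in free energy, the lower reaction energy belongs to the trimethylsilyl member.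

How often such an estimate holds was counted on some computed cases of the class; for further cases it may hold less often.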